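`CN(C)C(=O)[C@@:7](C)([O:8][C:6](C)=[O:3])[CH3:4]`

We begin with the atoms around C7. C7 carries a methyl group, the dimethylamide group through its carbonyl carbon, the ester oxygen O8 and the methyl carbon C4. O8 is bonded to the acetyl carbon C6, whose carbonyl oxygen is O3. H4 is one of the hydrogens on C4. Here is the step on the board: `CN(C)C(=O)[C@@:7](C)([O:8][C:6](C)=[O:3])[CH3:4]>>C[C:6]([OH:3])=[O:8].CN(C)C(=O)[C:7](C)=[CH2:4]`. As drawn, from left to right, this step is an ester pyrolysis (syn elimination of an acid from a carboxylic or carbonic ester).

We read the changes off the two sides. C7-O8 breaks and H4-C4 breaks, while H4-O3 forms. C4-C7 rises to a double bond. C6-O3 drops to a single bond, and O8-C6 gains double-bond character. The atoms H4, O3, C6, O8, C7 and C4 make a ring of six atoms at the transition state. One molecule becomes two: acetic acid and an alkene bearing the dimethylamide group.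

How high is this climb from the structures alone? The forecaster pictured positive charge on C7 and negative charge on the departing acetate at the transition state. The forecaster expected the tertiary character of C7 to stabilise that charge and bring the barrier down. The forecaster thought the amide carbonyl would withdraw electrons and partly counteract that help. It also expected the conjugation of the new double bond with the amide carbonyl to be felt somewhat at the transition state. The forecaster judged that the acetate would bring no extra activation. For the overall step the forecaster reasoned that two molecules forming from one would leave the products above the reactant. It thought the bond count would slightly favour the reactant. It expected conjugation of the new alkene with the amide to soften that.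

Now the calculation. What follows is electronic energy at ωB97M-V/def2-TZVP on geometries from B3LYP-D3(BJ)/def2-SVP in the gas phase wherever nothing else is named, with each barrier counted from the reactant at its lowest located minimum. In the calculation the saddle point stands at a barrier of 46.4 kcal/mol in electronic energy above the reactant at its lowest located minimum at ωB97M-V/def2-TZVP//B3LYP-D3(BJ)/def2-SVP in the gas phase. The blind forecast of 44.0 kcal/mol for the barrier in electronic energy above the reactant at its lowest located minimum at ωB97M-V/def2-TZVP//B3LYP-D3(BJ)/def2-SVP in the gas phase was 2.4 kcal/mol too low.

From the bare electronic energy we go through the kinds of energy in turn. With zero-point energy we have a barrier of 42.3 kcal/mol in electronic energy with zero-point energy above the reactant at its lowest located minimum at ωB97M-V/def2-TZVP//B3LYP-D3(BJ)/def2-SVP in the gas phase. Enthalpy shows a barrier of 42.2 kcal/mol in enthalpy above the reactant at its lowest located minimum at ωB97M-V/def2-TZVP//B3LYP-D3(BJ)/def2-SVP in the gas phase. Harmonic free energy shows a barrier of 42.0 kcal/mol in free energy (harmonic, 1 atm) above the reactant at its lowest located minimum at ωB97M-V/def2-TZVP//B3LYP-D3(BJ)/def2-SVP in the gas phase. For the shift itself, going from electronic energy to free energy (harmonic, 1 atm) at B3LYP-D3(BJ)/def2-SVP in the gas phase lowers the barrier, counted from the reactant at its lowest located minimum, by 4.4 kcal/mol. The treatment of low modes after Grimme yields a barrier of 42.2 kcal/mol in free energy (low modes after Grimme, 1 atm) above the reactant at its lowest located minimum at ωB97M-V/def2-TZVP//B3LYP-D3(BJ)/def2-SVP in the gas phase.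

The standard state of a free energy says at which reference amount of substance a species is counted: a fixed pressure for a gas, a fixed concentration for a dissolved species. On the concentration reference, the harmonic treatment shows a barrier of 42.0 kcal/mol in free energy (harmonic, 1 M) above the reactant at its lowest located minimum at ωB97M-V/def2-TZVP//B3LYP-D3(BJ)/def2-SVP in the gas phase. The Grimme treatment there shows a barrier of 42.2 kcal/mol in free energy (low modes after Grimme, 1 M) above the reactant at its lowest located minimum at ωB97M-V/def2-TZVP//B3LYP-D3(BJ)/def2-SVP in the gas phase.

Where does the step lead? The path ends with a 9.1 kcal/mol reaction energy in electronic energy between the minima at the two ends of the path at ωB97M-V/def2-TZVP//B3LYP-D3(BJ)/def2-SVP in the gas phase. We also note an 8.8 kcal/mol reaction energy in electronic energy between the minima at the two ends of the path at B3LYP-D3(BJ)/def2-SVP in the gas phase. We finally reach a 16.9 kcal/mol reaction energy in electronic energy between the separate, relaxed molecules of the two sides at ωB97M-V/def2-TZVP//B3LYP-D3(BJ)/def2-SVP in the gas phase. The blind forecast of 11.0 kcal/mol for the reaction energy in electronic energy between the separate, relaxed molecules of the two sides at ωB97M-V/def2-TZVP//B3LYP-D3(BJ)/def2-SVP in the gas phase was 5.9 kcal/mol too low.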